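What strikes the eye in `c12n(C)c(cc1cc(cc2)OC)C[N:6](CCC[CH2:4][Br:8])CC#C>>COc1ccc2n(c(cc2c1)C[N+:6]1([CH2:4]CCC1)CC#C)C.[Br-:8]` is the charge: a neutral molecule stands on the left, a cation and a bromide anion on the right. The change drawn is a ring closure in which an amine drives out bromide from its own chain. The tertiary nitrogen N6 bears three carbon groups, one of them a butyl chain that ends in C4 and Br8. N6-C4 forms and C4-Br8 breaks. The drawn product holds a five-membered ring that contains a positively charged nitrogen.

The forecaster reasoned that charge must separate between reactant and products. It reasoned that only the growing attraction between the ammonium centre and the departing bromide would stabilise that separation. That should push the barrier up. The forecaster argued that the four-carbon chain should let the nitrogen lone pair reach the back of C4 at a slightly bent angle. It judged that bromide should leave readily and that C4 should be open to attack as a primary carbon. The forecaster thought the two other groups on N6 would withdraw some electron density. It concluded that N6 should be a somewhat weaker nucleophile than a simple trialkylamine. The forecaster judged that these factors would partly offset one another in the barrier. The forecaster pictured a charge-separated saddle point with the carbon-bromine bond much stretched. It expected the forming nitrogen-carbon bond to remain longer than its final value, though well advanced.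

Both geometries and energies come from OrbMol v2, which is a neural network potential. Counting starts at the path's first minimum, in gas-phase electronic energy, except where stated. The balance of the step is a 0.4 kcal/mol reaction energy from the first minimum to the last, where the products lie together as an ion pair. The calculation returns a 29.7 kcal/mol barrier for the ring closure. The blind guess of 23.0 kcal/mol for the barrier ended up 6.7 kcal/mol too low. GFN2-xTB supplied the Wiberg bond orders. The two changing bonds carry a bond order of 0.37 for N6-C4 at the transition state and a bond order of 0.51 for C4-Br8. The carbon-bromine bond comes next, with a C4-Br8 separation of 1.95 Å in the path's first minimum and a C4-Br8 distance of 2.54 Å at the saddle point. The forecast of 2.55 Å for C4-Br8 lay 0.01 Å too long. For the nitrogen-carbon bond, the computed structures give N6-C4 of length 1.51 Å at the product end of the path and an N6-C4 distance of 1.99 Å in the transition structure. The forecast of 2.05 Å for N6-C4 was 0.06 Å too long. One initial conformer lies behind the barrier. The potential mimics ωB97M-V with def2-TZVPD. The uphill reaction energy belongs to the gas phase. A polar solvent stabilises the ammonium and bromide ions, and there such a ring closure runs downhill.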